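`CCC[C:9]1=[C:10](C#N)[C:5](=[O:7])[C:1](=[O:3])[O:2]1>>CCC[C:9]([C:10](C#N)=[C:5]=[O:7])=[O:2].[C-:1]#[O+:3]`

`N#C[C:10]1=[C:9](Cl)[O:2][C:1](=[O:3])[C:5]1=[O:7]>>N#C[C:10]([C:9](Cl)=[O:2])=[C:5]=[O:7].[C-:1]#[O+:3]`

As drawn, from left to right, either reaction is a loss of carbon monoxide from a furan-2,3-dione to an alpha-oxoketene.

One thing differs between the two drawings: the propyl member carries a propyl group on C9, and the chloro member carries a chlorine atom there. Each starting material is a five-membered ring of four carbons and one oxygen. Going round it, O2 is joined to C1, C1 to C5, C5 to C10, C10 to C9, and C9 back to O2. C1 is a carbonyl carbon with O3, C5 is a carbonyl carbon with O7, C9 and C10 share the ring double bond, and C10 bears the cyano group. In both members two ring bonds break, O2-C1 and C1-C5, and no new bond forms between atoms that were apart. C1 leaves with O3 as carbon monoxide, with C1-O3 drawn as a triple bond. In the open chain, O2-C9 rises to a double bond, C10-C9 drops to a single bond, and C5-C10 rises to a double bond. The changed group sits on C9, an atom that keeps all its neighbours and stands directly next to O2, one end of a breaking bond. The propyl member's organic product has a ketone carbonyl at C9, and the chloro member's has an acid chloride carbonyl there; each has a ketene at C5 and C10.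

Gaps of 1.0 kcal/mol or less are left uncalled; both media are asked on one set of geometries, optimised in the gas phase; the zero of both barriers is the reactant at its lowest located minimum; the numbers compared are electronic energies at B3LYP-D3(BJ)/def2-SVP.

The propyl member comes to a barrier of 28.5 kcal/mol in the gas phase, the chloro member to one of 18.8 kcal/mol; the chloro member's is the lower by 9.7 kcal/mol.

In a conductor-like polarizable continuum model of acetonitrile the barrier is 32.1 kcal/mol for the propyl member and 20.0 kcal/mol for the chloro member: the two lie 12.1 kcal/mol apart, and the chloro member has the lower barrier.

Going from the gas phase to the conductor-like model of acetonitrile, the barrier of the propyl member moves by +3.6 kcal/mol, that of the chloro member by +1.2 kcal/mol; the gap, the chloro member's barrier less the propyl member's, goes from -9.7 kcal/mol to -12.1 kcal/mol: a move of 2.4 kcal/mol.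

For the 345 pairs counted in this class, which 238 reactions make up, the sizes of the moves have these medians: 3.0 kcal/mol for a barrier, 0.4 kcal/mol for a gap; for eight of ten gaps the move is 0.9 kcal/mol or less; the order that is called in the gas phase, in 196 pairs, stands in the conductor-like model of acetonitrile in 183, is turned round in none and is too close to call in 13; this pair is one of those counted.

Where a further pair of the class comes in, the gap in the gas phase carries over to the conductor-like model of acetonitrile as it is, within 0.9 kcal/mol in eight cases of ten; the barriers themselves move at least twice as far: 3.0 kcal/mol in the median against 0.4 kcal/mol; none of these numbers says how accurate the continuum model is.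

Worked on this pair: a move of 2.4 kcal/mol, beyond the 0.9 kcal/mol that eight of ten keep; the order of the two holds, with the chloro member the lower in the gas phase as in the conductor-like model of acetonitrile.

How often such an estimate holds was counted on some computed cases of the class; for further cases it may hold less often.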